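Pair to keep straight: `c1cc(C[C:6](=[O:4])[CH2:7][SiH3:2])ccn1>>c1cc(C[C:6]([O:4][SiH3:2])=[CH2:7])ccn1` and `CCOC(=O)C[C:6](=[O:4])[CH2:7][SiH3:2]>>CCOC(=O)C[C:6]([O:4][SiH3:2])=[CH2:7]`.

The pair shown is made of two reactions of a single class: each time, from left to right as drawn, a 1,3-shift of a silyl group from carbon to oxygen.

One swap separates the two: the 4-pyridyl member carries a 4-pyridyl ring where the ethoxycarbonyl member carries an ethoxycarbonyl group. Left-hand side, both members: a ketone at C6, with the silyl group on C7. Right-hand side, both members: the silyl group sits on O4, which now bridges C6 and Si2, and C7 is a terminal methylene end. Reading the two sides against each other, the Si2-O4 bond is new and Si2-C7 is lost. C7-C6 rises to a double bond, and C6-O4 drops to a single bond. Now the changed group. On both sides of both members it hangs on the unlabelled methylene carbon attached to C6. That carbon has no bond on the lists of changes. So the group is neither on an atom whose bonds change nor next to one: it is further off, with one carbon between it and C6. In the 4-pyridyl member the link to that methylene carbon runs through the ring carbon opposite the ring nitrogen; in the ethoxycarbonyl member it runs through the carbonyl carbon of the ester group.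

Which member has the lower, that is the more negative, reaction energy is said only for differences above 1.0 kcal/mol; gas phase and electronic energy are common to the four reaction energies; a reaction energy is, for both members, the difference between the reactant and the product, each at its lowest located minimum, left-hand side subtracted from right-hand side; the structures of reactants and products were optimised once, at B3LYP-D3(BJ)/def2-SVP, and both levels use them.

At B3LYP/def2-SVP the reaction energy of the 4-pyridyl member is -7.8 kcal/mol and that of the ethoxycarbonyl member -5.9 kcal/mol: a difference of 1.9 kcal/mol, and the 4-pyridyl member lies lower.

Taken at B3LYP-D3(BJ)/def2-SVP, the reaction energy is -4.8 kcal/mol in the 4-pyridyl member's case and -5.4 kcal/mol in the ethoxycarbonyl member's; the two differ by 0.6 kcal/mol: too close to call.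

The difference, the ethoxycarbonyl member's reaction energy less the 4-pyridyl member's, is what a formal exchange would cost or give: the ethoxycarbonyl member's reaction forwards together with the 4-pyridyl member's backwards.

Between B3LYP/def2-SVP and B3LYP-D3(BJ)/def2-SVP the shifts in reaction energy are +3.0 kcal/mol for the 4-pyridyl member, +0.5 kcal/mol for the ethoxycarbonyl member; with its sign, the difference is +1.9 kcal/mol before and -0.6 kcal/mol after the change, 2.5 kcal/mol apart.

The count for this class covers 196 pairs built from 185 reactions: signs aside, the median is 1.4 kcal/mol for a reaction energy's shift and 0.6 kcal/mol for a difference's change, and 1.4 kcal/mol bounds the change in eight pairs out of ten; 156 pairs can be ranked at B3LYP/def2-SVP, and at B3LYP-D3(BJ)/def2-SVP the ranking is unchanged in 135, reversed in none and lost, as too close, in 21; this pair is one of the pairs counted for the class.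

If a pair is a new one of this class, take the difference at B3LYP-D3(BJ)/def2-SVP to be its value at B3LYP/def2-SVP: within 1.4 kcal/mol of that value eight times out of ten; the ranking is kept in 135 of 156 ranked pairs; for a single reaction energy the median shift is 1.4 kcal/mol: at least twice a difference's 0.6 kcal/mol; whether either level is right in itself, these counts do not say.

The rule, applied to this pair, misses by 2.5 kcal/mol, outside the 1.4 kcal/mol allowed; and a ranking is possible at B3LYP/def2-SVP (the 4-pyridyl member lower) but not at B3LYP-D3(BJ)/def2-SVP.

How often such an estimate holds was counted on some computed cases of the class; for further cases it may hold less often.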